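`CO[C:6](=[CH2:5])[C:4](OC)=[CH2:9].CC[CH:7]=[S:1]`

Look first at the ring of six atoms in which the bonds change: C5, C6, C4, C9, S1 and C7. You can trace it in the reaction as drawn: `CO[C:6](=[CH2:5])[C:4](OC)=[CH2:9].CC[CH:7]=[S:1]>>CC[C@H:7]1[CH2:5][C:6](OC)=[C:4](OC)[CH2:9][S:1]1`. What can you read off the drawing? In the diene, C5 and C9 are the two methylene ends, and the inner carbons C6 and C4 each carry a methoxy group. In the partner, C7 carries the ethyl group and is double-bonded to S1. Two bonds form, C5-C7 and C9-S1. C6-C4 rises to a double bond, while C5-C6, C4-C9 and C7-S1 each drop to a single bond. The step drawn here, read from left to right, is a hetero-Diels-Alder reaction of a diene with a thiocarbonyl compound. The saddle point is exo, with the ethyl group on C7 as the reference.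

So how high is the barrier? And is that height one number or several, once you change the kind of energy or the level?

You need a convention before you can answer: the setting, unless another is named: electronic energy, ωB97M-V/def2-TZVP//B3LYP-D3(BJ)/def2-SVP, the gas phase, with a barrier measured from the separated molecules. On that footing the calculation arrives at a barrier of 14.7 kcal/mol at ωB97M-V/def2-TZVP//B3LYP-D3(BJ)/def2-SVP in the gas phase, in electronic energy, above the separated molecules.

Now walk through the kinds of energy. Zero-point energy is the vibrational energy that a molecule keeps even at absolute zero. Include it and you have a barrier of 16.1 kcal/mol at ωB97M-V/def2-TZVP//B3LYP-D3(BJ)/def2-SVP in the gas phase, in electronic energy with zero-point energy, above the separated molecules. What does enthalpy give? You find a barrier of 15.6 kcal/mol at ωB97M-V/def2-TZVP//B3LYP-D3(BJ)/def2-SVP in the gas phase, in enthalpy, above the separated molecules. And free energy? Here the calculation reaches a barrier of 28.8 kcal/mol at ωB97M-V/def2-TZVP//B3LYP-D3(BJ)/def2-SVP in the gas phase, in free energy (harmonic, 1 atm), above the separated molecules. Treat the low modes differently and you get a barrier of 29.3 kcal/mol at ωB97M-V/def2-TZVP//B3LYP-D3(BJ)/def2-SVP in the gas phase, in free energy (low modes after Grimme, 1 atm), above the separated molecules. Change the standard state in the harmonic treatment and you have a barrier of 26.9 kcal/mol at ωB97M-V/def2-TZVP//B3LYP-D3(BJ)/def2-SVP in the gas phase, in free energy (harmonic, 1 M), above the separated molecules. Make the same change with the other treatment of the low modes and you arrive at a barrier of 27.4 kcal/mol at ωB97M-V/def2-TZVP//B3LYP-D3(BJ)/def2-SVP in the gas phase, in free energy (low modes after Grimme, 1 M), above the separated molecules.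

Next, keep the geometries and change only the level. Here are the values side by side: the barrier in electronic energy above the separated molecules in the gas phase, always with the saddle point and the minima on both sides as optimised at B3LYP-D3(BJ)/def2-SVP, comes to 7.7 kcal/mol at B3LYP-D3(BJ)/def2-SVP, 12.6 kcal/mol at M06-2X/6-311+G(d,p), 14.0 kcal/mol at M06-2X/def2-TZVP, 15.3 kcal/mol at ωB97X-D/def2-TZVP and 14.7 kcal/mol at ωB97M-V/def2-TZVP. How far does each one sit from the level of the geometry? First, with B3LYP-D3(BJ)/def2-SVP as the reference, M06-2X/6-311+G(d,p)//B3LYP-D3(BJ)/def2-SVP gives a barrier, counted from the separated molecules, that is 4.9 kcal/mol higher, in electronic energy in the gas phase. Second, with B3LYP-D3(BJ)/def2-SVP as the reference, M06-2X/def2-TZVP//B3LYP-D3(BJ)/def2-SVP gives a barrier, counted from the separated molecules, that is 6.3 kcal/mol higher, in electronic energy in the gas phase. Third, with B3LYP-D3(BJ)/def2-SVP as the reference, ωB97X-D/def2-TZVP//B3LYP-D3(BJ)/def2-SVP gives a barrier, counted from the separated molecules, that is 7.6 kcal/mol higher, in electronic energy in the gas phase.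

Where does the step lead? The step shows a reaction energy of -23.8 kcal/mol at B3LYP-D3(BJ)/def2-SVP in the gas phase, in electronic energy, between the minima at the two ends of the path. The path has a reaction energy of -27.6 kcal/mol at ωB97M-V/def2-TZVP//B3LYP-D3(BJ)/def2-SVP in the gas phase, in electronic energy, between the minima at the two ends of the path.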